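`O=[S:8]1(=O)[CH2:10][CH:3]=[CH:9][C:4](C2CCC2)=[CH:1][CH2:6]1`

The bonds that have to be broken are C10-S8 and C6-S8, and no bond has to be made between atoms that are apart in the reactant: `O=[S:8]1(=O)[CH2:10][CH:3]=[CH:9][C:4](C2CCC2)=[CH:1][CH2:6]1>>O=[S:8]=O.C1CC(/[C:4](=[CH:9]/[CH:3]=[CH2:10])[CH:1]=[CH2:6])C1`. The step drawn here, read from left to right, is a cheletropic loss of sulfur dioxide from a 2,7-dihydrothiepine 1,1-dioxide to a hexa-1,3,5-triene whose middle double bond is cis along the chain. The reactant `O=[S:8]1(=O)[CH2:10][CH:3]=[CH:9][C:4](C2CCC2)=[CH:1][CH2:6]1` is a seven-membered ring of one sulfur and six carbon atoms, running S8, C10, C3, C9, C4, C1, C6. S8 carries two oxygen atoms, each by a double bond, and is bonded to the two ring methylene groups, C10 and C6. The ring holds two carbon-carbon double bonds, C3-C9 and C4-C1, joined through the single bond C9-C4. C3, C9 and C1 each carry one hydrogen, and C4 carries the cyclobutyl group and no hydrogen. Breaking C10-S8 and C6-S8 opens the ring and releases S8 with its two oxygen atoms as sulfur dioxide, `O=S=O`. The other product is the open-chain triene `[CH2:10]=[CH:3]/[CH:9]=[C:4](\[CH:1]=[CH2:6])C1CCC1`. In it, C10-C3, C9-C4 and C1-C6 each rise to a double bond, and C3-C9 and C4-C1 each drop to a single bond. C10 and C6 each end the chain as a terminal methylene group. The two barriers told here count from the reactant at its lowest located minimum; in this class one molecule passes through the saddle point; all at B3LYP-D3(BJ)/def2-SVP, geometries and harmonic frequencies too, as an ideal gas at 298.15 K and 1 atm. To the electronic barrier are added the changes in zero-point energy and thermal enthalpy and the entropy term, which is minus the temperature times the change in entropy. This step's barrier is 21.4 kcal/mol in electronic energy and 17.4 kcal/mol in free energy: a correction of -4.0 kcal/mol. Taken alone the entropy term amounts to -2.0 kcal/mol; with one molecule, translation is kept and rotation nearly so, and what changes is vibration. Counted over 109 of the class's steps, the correction has a median of -4.0 kcal/mol; the middle four fifths reach from -4.7 kcal/mol to -3.1 kcal/mol; the step told here lies inside that range. An estimate for a further step of the class: its electronic barrier with 4.0 kcal/mol taken off, give or take 0.9 kcal/mol; at least four counted steps in five bear that out. On this step the rule predicts 17.4 kcal/mol, the calculation finds 17.4 kcal/mol, 0.0 kcal/mol away, inside the margin. B3LYP-D3(BJ)/def2-SVP puts this step's electronic barrier too low: on the same geometries ωB97M-V/def2-TZVP gives 38.6 kcal/mol.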